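`O=C(C(F)(F)F)[c:2]1[c:9]([O:11][CH2:5][CH:10]=[CH2:8])cc[cH:4][cH:1]1`

Start with the drawing. Ring carbon C9 carries the ether oxygen O11, and the neighbouring ring carbon C2 carries the trifluoroacetyl group and no hydrogen. O11 holds the allyl group through its methylene end C5, and C10 links C5 to the terminal alkene carbon C8. The change as drawn is `O=C(C(F)(F)F)[c:2]1[c:9]([O:11][CH2:5][CH:10]=[CH2:8])cc[cH:4][cH:1]1>>O=C(C(F)(F)F)[C@:2]1([CH2:8][CH:10]=[CH2:5])[C:9](=[O:11])C=C[CH:4]=[CH:1]1`. C2-C8 forms, O11-C5 breaks, C9-O11 rises to a double bond, C5-C10 rises to a double bond and C10-C8 drops to a single bond.

The step drawn here, read from left to right, is a Claisen-type [3,3]-sigmatropic rearrangement of an allyl vinyl or allyl aryl ether, sulfide or amine.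

The six-atom ring of the transition state, made of O11, C5, C10, C8, C2 and C9, is a chair.

The forecaster expected a demanding step because the transition state should start to break up the sextet of the benzene ring. The trifluoroacetyl group on C2 should add to this cost. Its size should get in the way of C8 as it approaches C2, and its electron pull should make C2 a poorer nucleophile. The forecaster thought both effects would push the barrier up. The forecaster reasoned that losing the sextet would be expensive. It expected that cost to be paid back by trading a weak ether linkage for a strong carbonyl bond and a new carbon-carbon bond. The forecaster concluded that the dienone should lie below the reactant.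

How high is the climb? To put a figure on it, energies are given in electronic energy at ωB97M-V/def2-TZVP//B3LYP-D3(BJ)/def2-SVP in the gas phase and a barrier is counted from the reactant at its lowest located minimum, unless something else is named. The calculation places the saddle point at a barrier of 39.1 kcal/mol above the reactant at its lowest located minimum, in electronic energy at ωB97M-V/def2-TZVP//B3LYP-D3(BJ)/def2-SVP in the gas phase. The blind forecast of 34.0 kcal/mol for the barrier in electronic energy above the reactant at its lowest located minimum at ωB97M-V/def2-TZVP//B3LYP-D3(BJ)/def2-SVP in the gas phase came out 5.1 kcal/mol too low.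

Now for the other kinds of energy. With zero-point energy included, the step costs a barrier of 37.5 kcal/mol above the reactant at its lowest located minimum, in electronic energy with zero-point energy at ωB97M-V/def2-TZVP//B3LYP-D3(BJ)/def2-SVP in the gas phase. Enthalpy comes next, with a barrier of 37.2 kcal/mol above the reactant at its lowest located minimum, in enthalpy at ωB97M-V/def2-TZVP//B3LYP-D3(BJ)/def2-SVP in the gas phase.

The free energy of activation is the free-energy gap between the saddle point and the reactant, the quantity that goes into a rate. The harmonic treatment gives a barrier of 39.0 kcal/mol above the reactant at its lowest located minimum, in free energy (harmonic, 1 atm) at ωB97M-V/def2-TZVP//B3LYP-D3(BJ)/def2-SVP in the gas phase. For the other standard state, the figure is a barrier of 39.0 kcal/mol above the reactant at its lowest located minimum, in free energy (harmonic, 1 M) at ωB97M-V/def2-TZVP//B3LYP-D3(BJ)/def2-SVP in the gas phase. The low modes treated after Grimme give a barrier of 38.3 kcal/mol above the reactant at its lowest located minimum, in free energy (low modes after Grimme, 1 atm) at ωB97M-V/def2-TZVP//B3LYP-D3(BJ)/def2-SVP in the gas phase. The counterpart for the other standard state is a barrier of 38.3 kcal/mol above the reactant at its lowest located minimum, in free energy (low modes after Grimme, 1 M) at ωB97M-V/def2-TZVP//B3LYP-D3(BJ)/def2-SVP in the gas phase.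

The minimum at the reactant end of the path is a starting point of its own, and from it the climb is a barrier of 39.1 kcal/mol above the minimum at the reactant end of the path, in electronic energy at ωB97M-V/def2-TZVP//B3LYP-D3(BJ)/def2-SVP in the gas phase.

The path ends at the product `C=CC[C@]1(C(=O)C(F)(F)F)C=CC=CC1=O`.

The step has a reaction energy that comes to 12.5 kcal/mol between the minima at the two ends of the path, in electronic energy at ωB97M-V/def2-TZVP//B3LYP-D3(BJ)/def2-SVP in the gas phase.

The geometry level records a reaction energy that comes to 15.4 kcal/mol between the minima at the two ends of the path, in electronic energy at B3LYP-D3(BJ)/def2-SVP in the gas phase.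

The calculation also has a reaction energy that comes to 11.0 kcal/mol between the reactant and the product, each at its lowest located minimum, in electronic energy at ωB97M-V/def2-TZVP//B3LYP-D3(BJ)/def2-SVP in the gas phase.

The blind forecast of -3.0 kcal/mol for the reaction energy in electronic energy between the reactant and the product, each at its lowest located minimum at ωB97M-V/def2-TZVP//B3LYP-D3(BJ)/def2-SVP in the gas phase came out 14.0 kcal/mol too low.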